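Which bonds have to be made in `Br[C:1]#[N+:7][O-:6].CC(C)N(C)[C:3]#[N:9]>>CC(C)N(C)[c:3]1[o:6][n:7][c:1](Br)[n:9]1`, and how high is the barrier of this step? The step drawn here, read from left to right, is a 1,3-dipolar cycloaddition of a nitrile oxide to a nitrile. Two bonds have to be made: C1-N9, from the carbon of the nitrile oxide to the nitrogen of the nitrile, and O6-C3, from the oxygen of the nitrile oxide to the carbon of the nitrile. The drawing shows no bond broken outright: C1-N7 and N9-C3 are triple bonds in the reactants and double bonds in the product, written in one Kekulé form. In the nitrile oxide, C1 carries a bromine atom, N7 bears the formal positive charge, and O6 bears the formal negative charge. In the nitrile, C3 carries an amino nitrogen with a methyl group and an isopropyl group. At the saddle point the reacting atoms form a ring of five atoms. New in the product is a five-membered ring of O6, N7, C1, N9 and C3, free of formal charges, with the bromine atom on C1 and the amino nitrogen on C3. Barriers from the separated molecules, in electronic energy, in the gas phase, on geometries optimised at B3LYP-D3(BJ)/def2-SVP. +3.9 kcal/mol: by so much this step's barrier moves from B3LYP-D3(BJ)/def2-SVP, 7.0 kcal/mol, to ωB97M-V/def2-TZVP, 10.9 kcal/mol. Over 66 steps of the class, computed alike, that change has a median of +3.8 kcal/mol; its middle eight tenths run from +3.1 kcal/mol to +4.5 kcal/mol: this step lies inside that span. The barrier at B3LYP-D3(BJ)/def2-SVP with the class's median added came within 0.7 kcal/mol of the barrier at ωB97M-V/def2-TZVP in eight of ten or more of these steps: allow for as much on a next step of the class. If nothing is added, this step's barrier at B3LYP-D3(BJ)/def2-SVP is 3.9 kcal/mol off the one at ωB97M-V/def2-TZVP; with the median added the sum reads 10.8 kcal/mol and misses by 0.1 kcal/mol: within the allowance. This step is one of the 66 steps counted.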